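At the reactant end of this path there are two separate molecules, and everything I need to begin with can be read off the drawings. One is an azide on a benzene ring, with a nitro group on the ring carbon opposite, `O=[N+]([O-])c1ccc([N:5]=[N+:4]=[N-:9])cc1`. The other is an alkene with two cyano groups on one carbon and only hydrogens on the other, `N#C[C:6](C#N)=[CH2:7]`. The drawn reaction is `O=[N+]([O-])c1ccc([N:5]=[N+:4]=[N-:9])cc1.N#C[C:6](C#N)=[CH2:7]>>N#C[C:6]1(C#N)[N:5](c2ccc([N+](=O)[O-])cc2)[N:4]=[N:9][CH2:7]1`. As drawn, from left to right, this step is a 1,3-dipolar cycloaddition of an azide to an alkene.

The azide is a chain of three nitrogens. N5 is bonded to the benzene ring, N4 in the middle carries the formal plus charge, and N9 at the free end carries the formal minus charge. In the alkene, C6 holds both cyano groups and C7 is the methylene end. Two bonds form: N5-C6 joins the nitrogen on the benzene ring to the carbon with the cyano groups, and N9-C7 joins the free end of the azide to the methylene end. C6-C7 drops to a single bond. N5-N4 drops to a single bond too. The drawn product has a ring of five atoms: N5, N4, N9, C7 and C6. In that ring N4 and N9 are joined by a double bond, and the formal charges of the azide are gone.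

For the numbers to come, unless something else is named, an energy here is an electronic energy at B3LYP-D3(BJ)/def2-SVP in the gas phase and a barrier is counted from the complex of the two partners. Likewise, by bond order is meant the Wiberg bond order in the IAO basis. Take the two pairs of atoms that must end up bonded, N5 with C6 and N9 with C7. The point at 2% of the stretch of the path in which the bonds change has an electronic energy at B3LYP-D3(BJ)/def2-SVP in the gas phase of 6.9 kcal/mol above the complex of the two partners, with 2.64 Å for N5-C6 (bond order 0.04), 2.49 Å for N9-C7 (0.08).

Where does the transition state lie on this stretch? The transition state lies at 43% of the stretch of the path in which the bonds change. How high is it? The calculation gives a 19.4 kcal/mol barrier in electronic energy above the complex of the two partners at B3LYP-D3(BJ)/def2-SVP in the gas phase. The same climb comes out as a 24.4 kcal/mol barrier in electronic energy above the complex of the two partners at ωB97M-V/def2-TZVP//B3LYP-D3(BJ)/def2-SVP in the gas phase.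

How far have the two forming bonds come at that spot? At the transition state the two forming bonds stand, on average, at 38% of their change in bond order; under 40% counts as early and over 60% as late, so it is early; the per cent of the stretch measures something else, the place on the way. Which of the two has come further there? N9-C7 is further along than N5-C6 at the transition state. Do they change in one go, or one after the other? Along the path N5-C6 lags behind N9-C7. In numbers, N9-C7 reaches half of its change at 42% of the stretch of the path in which the bonds change, and N5-C6 reaches half of its change at 68% of that stretch.

Past the transition state, look again at N5-C6 and N9-C7. The point at 76% of the stretch of the path in which the bonds change has an electronic energy at B3LYP-D3(BJ)/def2-SVP in the gas phase of 10.8 kcal/mol above the complex of the two partners, with 1.94 Å for N5-C6 (bond order 0.56), 1.52 Å for N9-C7 (0.92). The path goes on beyond the point at 76% of that stretch: the energy there is still 19.7 kcal/mol above the minimum at the product end of the path. The step as a whole has a reaction energy that comes to -8.9 kcal/mol in electronic energy between the minima at the two ends of the path at B3LYP-D3(BJ)/def2-SVP in the gas phase.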